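The question is which bonds change in the step `COC[C@@H]1C[C@@H:1]2[N:7]=[N:4][C@@:6]1(C)[N:8]=[N:2]2>>COC[C@@H]1C[CH:1]=[N:7][N:4]=[C:6]1C.[N:2]#[N:8]`, and which molecules stand on its two sides. As drawn, from left to right, this step is a retro-Diels-Alder loss of dinitrogen from the bridged adduct of an azine and an alkene or allene.

C6 carries a methyl group and stands next to the ring carbon that bears the methoxymethyl group; C1 carries a hydrogen and stands next to a ring methylene. The reactant is a bicycle with C1 and C6 as its bridgeheads, spanned by three bridges of two atoms each: N7 and N4 in one, N8 and N2 in a second, and the methylene and the methoxymethyl-bearing carbon in the third. N7-N4 and N8-N2 are drawn as double bonds. C1 and C6 are drawn with a fixed configuration in the reactant, and in the product neither has one. The product side has two molecules, and one of them is `COC[C@@H]1C[CH:1]=[N:7][N:4]=[C:6]1C`, a six-membered ring. Two bonds break: C6-N8 and N2-C1. No bond forms between atoms that are apart in the reactant. C1-N7 rises to a double bond, C6-N4 rises to a double bond, and N7-N4 drops to a single bond. N8-N2 rises to a triple bond, the one bond of the second molecule, `N#N`.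

The level is B3LYP-D3(BJ)/def2-SVP in the gas phase, for geometries and harmonic frequencies too; the class is one in which one molecule becomes two; for both reaction energies the reactant side's energy is taken off the product side's: a difference between the separate, relaxed molecules of the two sides. This step's reaction energy is -32.9 kcal/mol in electronic energy and -37.0 kcal/mol with zero-point energy: a correction of -4.1 kcal/mol. The correction is a change in zero-point energy, the energy that every vibration keeps even at absolute zero: one molecule ends as two, so some vibrations have turned into free motion, and the product side holds less zero-point energy. Leaving the class aside and counting all 8,144 computed steps in which one molecule becomes two, none larger than 24 non-hydrogen atoms, the middle one of the corrections is -3.8 kcal/mol; four in five stay between -5.0 kcal/mol and -2.4 kcal/mol; for a step whose class is not counted, that gives: electronic reaction energy less 3.8 kcal/mol, margin 1.4 kcal/mol. -4.1 kcal/mol is the median correction of 538 counted steps of this one class; four in five of them lie from -4.4 kcal/mol to -3.8 kcal/mol; the step told here stands inside that range. The reaction energy with zero-point energy of a further step of this class is estimated by its electronic reaction energy less 4.1 kcal/mol, the margin being 0.3 kcal/mol, as far as that range reaches from the median; the two margins come from how far the corrections scatter; the error of the level itself is in neither. On this step, by the count of molecules alone, -32.9 kcal/mol less 3.8 kcal/mol gives -36.7 kcal/mol, 0.3 kcal/mol from the computed -37.0 kcal/mol: inside the count's margin of 1.4 kcal/mol. With the class's median, -32.9 kcal/mol less 4.1 kcal/mol, the estimate for this step, -37.0 kcal/mol, meets the computed value to the tenth; the nearer estimate is the class's.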